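Of the three bonds that have to change in this step, which one moves first?

Here is the step as drawn: `Fc1ccc([C:6]2([C:3](=[O:9])[N-:1][Cl:7])CC2)cc1>>Fc1ccc([C:6]2([N:1]=[C:3]=[O:9])CC2)cc1.[Cl-:7]`

The step drawn here, read from left to right, is a Hofmann rearrangement of an N-haloamide anion to an isocyanate and a halide ion.

Read the left side from the nitrogen outward. N1 carries the negative charge and the chlorine Cl7, and it is bonded to the carbonyl carbon C3. C3 in turn hangs on C6, which also bears the fluorophenyl group. The molecule has a three-membered carbon ring. C6 is one of the members of that ring, and it stays in the ring on the right side too. There, C6 is bonded to N1, C3 is the middle carbon of the isocyanate, and the chlorine has left as chloride. So the bookkeeping is plain: C6-N1 forms, C6-C3 breaks and N1-Cl7 breaks, and C3-N1 rises to a double bond.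

Three things are open to anyone looking at this drawing. Does the chlorine start to go before C6 has reached N1? Does C6 let go of C3 while it takes up N1? And where does the negative charge travel on the way?

Start with the distances. The two bonds that have to break begin with a C6-C3 distance of 1.54 Å at the reactant end of the path and an N1-Cl7 distance of 1.82 Å. The new bond ends with a C6-N1 distance of 1.43 Å at the product end of the path. The saddle point, with a single imaginary frequency of 415i cm-1, has lengths of 2.05 Å for C6-N1 and 1.67 Å for C6-C3 and 2.42 Å for N1-Cl7 at the transition state. Which atoms do the moving as the structure crosses it? Of the stretching of the three forming and breaking bonds in the imaginary mode, N1-Cl7 makes up 53%.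

To put three different bonds on one scale, I turn to bond orders. Bond orders are Wiberg bond orders in the IAO basis and charges are IAO charges, at B3LYP-D3(BJ)/ma-def2-SVP (with p functions on hydrogen). C6-N1 stands at 26% of its change in bond order at the transition state, C6-C3 stands at 32% of its change in bond order and N1-Cl7 stands at 64% of its change in bond order. As for the sequence, along the path N1-Cl7 changes before C6-N1, and along the path C6-C3 lags behind N1-Cl7. Set side by side, the bond order of C6-C3 at the transition state, 0.61, is larger than that of N1-Cl7, 0.33. Around C3, the calculation has C3-N1 with a bond order of 1.69 at the transition state and O9-C3 with a bond order of 1.58.

Where has the negative charge gone by this point? Cl7 carries -0.15 e on Cl7 at the reactant end of the path and then -0.71 e on Cl7 at the transition state. N1 carries -0.53 e on N1 at the reactant end of the path and then -0.33 e on N1 at the transition state.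

Does the path stop at an intermediate on the way across? Along the path the bonds change in one stage. And where does the saddle point fall between the two ends? The saddle point is central, and on average the three forming and breaking bonds stand at 41% of their change in bond order at the transition state.

That leaves the cost of the step. Unless the sentence names something else, read every energy as electronic energy at ωB97M-V/def2-TZVP on geometries from B3LYP-D3(BJ)/ma-def2-SVP (with p functions on hydrogen) in a conductor-like polarizable continuum model of water and every barrier as measured from the reactant at its lowest located minimum; the geometries were optimised in that medium too. The calculation gives a 20.4 kcal/mol barrier at ωB97M-V/def2-TZVP//B3LYP-D3(BJ)/ma-def2-SVP (with p functions on hydrogen) in a conductor-like polarizable continuum model of water, in electronic energy, above the reactant at its lowest located minimum.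

And where does the step end up? It closes with a reaction energy of -34.4 kcal/mol at ωB97M-V/def2-TZVP//B3LYP-D3(BJ)/ma-def2-SVP (with p functions on hydrogen) in a conductor-like polarizable continuum model of water, in electronic energy, between the separate, relaxed molecules of the two sides.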